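Bonds to make and break in `C[Se@:4](=[O:3])[C:1](C)(CCC1CC1)[CH3:2]>>C[Se:4][OH:3].C[C:1](CCC1CC1)=[CH2:2]`: H2-O3 forms, H2-C2 breaks and C1-Se4 breaks. The step drawn here, read from left to right, is a selenoxide syn elimination. The reactant `C[Se@:4](=[O:3])[C:1](C)([CH3:2])CCC1CC1` is a selenoxide. Its selenium atom, Se4, carries a methyl group, the oxygen O3 on a drawn double bond, and the carbon C1, and it is drawn as a stereocentre. C1 carries four groups: Se4, the methyl carbon C2, a further methyl group, and a two-carbon chain that ends in a cyclopropyl ring. The reactant has no hydrogen on C1. H2 is one of the three hydrogens on C2, and the atoms that link it to O3 in the drawing are C2, C1 and Se4. Two products come apart. In the selenenic acid `C[Se:4][OH:3]`, O3 now bears the former H2 and stands on a single bond to Se4, which bears the methyl group and O3. In the alkene `[CH2:2]=[C:1](C)CCC1CC1`, C1-C2 rises to a double bond, C2 is a methylene end, and C1 bears the methyl group and the chain. The geometries come from B3LYP-D3(BJ)/def2-SVP; the barriers, electronic energies in the gas phase, count from the reactant at its lowest located minimum. Between B3LYP-D3(BJ)/def2-SVP and ωB97M-V/def2-TZVP this step's barrier moves by +8.1 kcal/mol: from 16.6 kcal/mol to 24.7 kcal/mol. In its class the 151 steps computed alike have a median move of +7.8 kcal/mol; the middle eight tenths reach from +6.2 kcal/mol to +9.4 kcal/mol: this step lies inside that span. For a next step computed alike, put the ωB97M-V/def2-TZVP barrier at the B3LYP-D3(BJ)/def2-SVP barrier plus the class's median, allowance 1.6 kcal/mol: in eight of ten cases or more a counted step stayed within the allowance. Left as they are, this step's two barriers are 8.1 kcal/mol apart; after the median is added the sum, 24.4 kcal/mol, stands 0.3 kcal/mol away, within the allowance. The 151 steps counted include this step.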